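Read from `C[C:6](C)=[N+:3]=[N-:1].CS(=O)(=O)/[CH:2]=[CH:5]/C>>CS(=O)(=O)[C@@H:2]1[C:6](C)(C)[N:3]=[N:1][C@H:5]1C`, the bonds to be made are C6-C2 and N1-C5, while C6-N3 drops to a single bond and C2-C5 drops to a single bond. The step drawn here, read from left to right, is a 1,3-dipolar cycloaddition of a diazo compound to an alkene. The diazo compound `C[C:6](C)=[N+:3]=[N-:1]` is a chain of three atoms, C6, N3 and N1, with methyl groups on the carbon end. C6 bears two methyl groups and no hydrogen, and it is doubly bonded to N3, which carries the formal positive charge. N1, the terminal nitrogen, carries the formal negative charge and has no substituent. The alkene `CS(=O)(=O)/[CH:2]=[CH:5]/C` is a vinyl sulfone, drawn with its two substituents trans across C2-C5. C2 bears a methylsulfonyl group and one hydrogen, and C5 bears a methyl group and one hydrogen. The two ends of the diazo chain meet the two alkene carbons in one definite pairing: C6 is joined to C2, the carbon that holds the sulfur, and N1 is joined to C5, the carbon that holds the methyl group. N3 makes no new bond. What is new in `C[C@@H]1N=NC(C)(C)[C@H]1S(C)(=O)=O` is a five-membered ring of three carbons and two nitrogens, in which the two nitrogens are joined by a double bond and the formal charges are gone. The two ring carbons that came from the alkene are now stereocentres, each still bearing its hydrogen and its substituent. Gas phase, electronic energies, barriers from the complex of the two partners; the geometries come from B3LYP-D3(BJ)/def2-SVP. A complex of the two molecules lies 13.1 kcal/mol below them at B3LYP-D3(BJ)/def2-SVP, and the saddle point 0.8 kcal/mol below them: counted from the separated molecules the barrier would be negative, so the barriers here count from the complex. The depth of the complex is no sharp number here: in a double-zeta basis close partners borrow each other's basis functions, and that lowers both the complex and the transition state by a few kcal/mol against the separated molecules. This step's barrier reads 12.3 kcal/mol at B3LYP-D3(BJ)/def2-SVP and 13.3 kcal/mol at ωB97M-V/def2-TZVP, a move by +1.0 kcal/mol. Eight of ten of the 674 steps of its class computed alike show a move between +1.0 kcal/mol and +3.0 kcal/mol, with a median of +2.0 kcal/mol: this step lies at the lower edge of that span. A next step of this class computed alike: its barrier at B3LYP-D3(BJ)/def2-SVP plus the class's median, give or take 1.0 kcal/mol, is what to expect at ωB97M-V/def2-TZVP: it held in eight of ten or more of these steps. This step's own sum, 14.3 kcal/mol, misses its barrier at ωB97M-V/def2-TZVP by 1.0 kcal/mol: within the allowance; with nothing added the two barriers lie 1.0 kcal/mol apart; this step is one of the 674 steps counted.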